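Student: How would this amino acid come apart into an enamine and carbamic acid in one step, and how high is the climb?

Tutor: Let me start where a forecaster started who saw only the drawings. The forecaster thought of a fragmentation in which the carboxyl carbon moves from one neighbour to another. Before I go on with its reasoning, look at what the structures themselves say. The reactant is `C[C:3](N)([C:4](=O)O)[CH2:6][NH2:7]`. C3 carries a methyl group, an amino group, the carboxyl carbon C4 and the methylene carbon C6, and C6 carries the terminal amino nitrogen N7. The products are `C[C:3](N)=[CH2:6]` and `O=[C:4](O)[NH2:7]`. Reading one side against the other, C4-N7 forms, C3-C4 breaks, C6-N7 breaks, and C3-C6 rises to a double bond. The four atoms C3, C4, N7 and C6 are all that take part, so the reacting atoms close a ring of four atoms at the transition state.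

Now the forecaster's argument. The forecaster reasoned that the lone pair on N7 would reach for C4 while the carboxyl group leaves C3. It judged the departing nitrogen to be a poor leaving group, and it thought the carbon-carbon bond to be an unactivated one. The forecaster argued that the amino group on C3 should help by supporting positive character there. The forecaster concluded that the small ring would still make the transfer demanding, so it expected a high barrier. On the geometry, the forecaster expected C3-C4 to be clearly stretched and C6-N7 to be stretched as well. The forecaster reasoned that two single bonds have to break and that the products should be only slightly stabilised, so it expected a transition state in the middle of the path.

Next comes what the calculation finds, and geometry is the place to begin. The carbon-carbon bond starts with C3-C4 at 1.54 Å at the reactant end of the path. In the optimised saddle point the same bond appears as C3-C4 at 1.96 Å at the transition state. On this distance, the forecast of 2.05 Å for C3-C4 was 0.09 Å too long, which counts as a hit. The bond from the methylene carbon to nitrogen has C6-N7 at 1.46 Å at the reactant end of the path. At the top of the path the structure shows C6-N7 at 1.98 Å at the transition state. The forecast of 1.90 Å for C6-N7 was 0.08 Å too short, which counts as a hit. The new bond, for completeness, stands with C4-N7 at 1.53 Å, and ends as C4-N7 at 1.35 Å at the product end of the path.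

You will also want to know what moves at the saddle point. The structure has a single imaginary frequency of 758i cm-1. Within that motion, of the stretching of the three forming and breaking bonds in the imaginary mode, C3-C4 makes up 56%, and of the stretching of the three forming and breaking bonds in the imaginary mode, C6-N7 makes up 39%.

How far has each bond come? A word on definitions: bond orders are Wiberg bond orders in the IAO basis and charges are IAO charges, at B3LYP-D3(BJ)/def2-SVP. By that measure, C4-N7 has made 67% of its change in bond order at the transition state. For the two bonds that part, C3-C4 has made 52% of its change in bond order, and C6-N7 has made 58% of its change in bond order. Over all of them, the three forming and breaking bonds have made 59% of their change in bond order on average. The calculation also assigns a synchronicity of 0.93 at the transition state, and the path has a single stage. As to where the saddle point lies, the blind forecast that the transition state would be central holds: the transition state is central.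

That leaves your second question, the energy. The convention is this: what follows is electronic energy at ωB97M-V/def2-TZVP on geometries from B3LYP-D3(BJ)/def2-SVP in the gas phase wherever nothing else is named, with each barrier counted from the minimum at the reactant end of the path. From reactant to products the calculation gives a reaction energy in electronic energy between the minima at the two ends of the path at ωB97M-V/def2-TZVP//B3LYP-D3(BJ)/def2-SVP in the gas phase that comes to -4.9 kcal/mol. The climb to the four-atom ring comes out as a barrier in electronic energy above the minimum at the reactant end of the path at ωB97M-V/def2-TZVP//B3LYP-D3(BJ)/def2-SVP in the gas phase that comes to 72.3 kcal/mol. Set against that figure, the blind forecast of 55.0 kcal/mol for the barrier in electronic energy above the minimum at the reactant end of the path at ωB97M-V/def2-TZVP//B3LYP-D3(BJ)/def2-SVP in the gas phase was 17.3 kcal/mol too low.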